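Start at the reactant end of the path, where both molecules are still whole and no bond has begun to change, and read the drawing from left to right: `C/[N+:2]([CH2-:1])=[CH:5]\C#N.C[C:7](C#N)=[CH2:6]>>C[N:2]1[CH2:1][CH2:6][C@@:7](C)(C#N)[C@@H:5]1C#N`.

As drawn, from left to right, this step is a 1,3-dipolar cycloaddition of an azomethine ylide to an alkene.

On the left stands the azomethine ylide `C/[N+:2]([CH2-:1])=[CH:5]\C#N`. Its working part is the chain C1, N2, C5. N2 carries the positive charge, a methyl group and a double bond to C5. C1 is a bare methylene end with the negative charge on it, and it holds nothing beyond its two hydrogens and its link to N2. C5 holds one hydrogen and a cyano group.

The partner is the alkene `C[C:7](C#N)=[CH2:6]`. Its double bond runs between C6 and C7. C6 is a terminal methylene with two hydrogens. C7 has no hydrogen at all: it holds a methyl group and a cyano group. So each molecule brings one reacting carbon with hydrogens alone and one reacting carbon with a cyano group on it.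

Now the pairing, which is what I look for on any drawing of this sort. The new bonds join like to like. C1-C6 forms between the two methylene carbons, and C5-C7 forms between the two carbons that bear cyano groups. Two bonds form in this step, and none breaks outright. C7-C6 drops to a single bond. C1-N2 is drawn single on both sides of the arrow.

The product `C[N:2]1[CH2:1][CH2:6][C@@:7](C)(C#N)[C@@H:5]1C#N` carries no formal charge. It is a pyrrolidine, a five-membered ring made of N2, C1, C6, C7 and C5. N2 is now a neutral amine nitrogen with three single bonds, to its methyl group, to C1 and to C5. C1 and C6 are the two ring methylenes, side by side in the ring. C5 still holds its hydrogen and its cyano group. C7 is now a quaternary carbon, with its methyl group, its cyano group and two ring bonds. The two cyano groups therefore stand on neighbouring ring carbons, and both of those carbons are drawn with a defined configuration. The path followed here runs through the exo transition state.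

Counted from the complex of the two partners, the energies are electronic, at B3LYP-D3(BJ)/def2-SVP in the gas phase; how far a bond has come is measured by the share made of its change in Wiberg bond order from end to end of the path. 4.0 kcal/mol is the barrier, -39.8 kcal/mol the reaction energy. At the saddle point C5-C7 measures 2.67 Å (bond order 0.17) and C1-C6 measures 2.28 Å (bond order 0.32). 25%: so far, on the mean, the two forming bonds have come at the saddle point; over 258 steps of the class, computed alike, the median is 27%, and the middle eight tenths run from 20% to 30%: this step lies inside that span. Halved at the median of their reaction energies, -43.0 kcal/mol, these steps show a median of 26% at the saddle points of the more downhill half and of 27% in the other half: within a point of each other: in this class the two halves do not part; this step is of the less downhill half. Beside two other classes computed alike, from the most downhill on, each with its median reaction energy and the median of how far the bonds have come at its saddle points: this step's own class, 258 steps: -43.0 kcal/mol, 27%; 43 steps of the kind a retro-Diels-Alder loss of an alkene from a bicyclooctadiene to an arene: -10.3 kcal/mol, 50%; 74 steps of the kind a loss of dinitrogen from a 2,5-disubstituted tetrazole to a nitrile imine: +20.4 kcal/mol, 68%. On a next step of this step's class allow for 7 points to either side of the class's median: eight of ten or more of its steps lie within that. For steps of this kind the more reliable ωB97M-V/def2-TZVP puts the reaction energy about 9 kcal/mol lower than B3LYP-D3(BJ)/def2-SVP does, which would make it about -49 kcal/mol for this step. At ωB97M-V/def2-TZVP the median reaction energy for this step's class would be about -52 kcal/mol in place of -43.0 kcal/mol.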